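Which bonds must be made and which lost in `CCC(=O)[N-:5][N+:2](C)=[CH2:3].N#CC[C:4]#[CH:9]>>CCC(=O)[N:5]1[N:2](C)[CH2:3][C:4](CC#N)=[CH:9]1`, and what stands at each reacting atom? As drawn, from left to right, this step is a 1,3-dipolar cycloaddition of an azomethine imine to an alkyne. C3-C4 and N5-C9 are the two bonds to be made, each joining an atom of one reactant to an atom of the other. One reactant is `[CH2:3]=[N+:2](C)[N-:5]C(=O)CC`, the azomethine imine: N2 carries a methyl group and the formal positive charge, is double-bonded to the methylene carbon C3 and singly bonded to N5, and N5 carries the formal negative charge and a propanoyl group. The other reactant, `[CH:9]#[C:4]CC#N`, is an alkyne with the triple bond C4-C9: C9 is the terminal carbon and bears a hydrogen, and C4 bears a cyanomethyl group. No bond is lost outright: C3-N2 drops to a single bond, and C4-C9 drops to a double bond. The product is `CCC(=O)[N:5]1[CH:9]=[C:4](CC#N)[CH2:3][N:2]1C`, a neutral molecule with a five-membered ring that contains two bonded nitrogens and one carbon-carbon double bond. N2 and N5 are formally neutral there, each with three single bonds. Only the level of the energy changes: the geometries are those of B3LYP-D3(BJ)/def2-SVP; reaction energies are differences between the separate, relaxed molecules of the two sides; the energies are electronic, in the gas phase. The reaction energy of this step is -60.4 kcal/mol at B3LYP/def2-SVP, -68.0 kcal/mol at B3LYP-D3(BJ)/def2-SVP, a shift of -7.6 kcal/mol. Over 137 counted steps of this class, the shift has its median at -7.9 kcal/mol; -9.4 kcal/mol to -6.8 kcal/mol holds eight of ten; this step is among those counted and lies inside that span. As to a further step of the class, its reaction energy at B3LYP/def2-SVP less 7.9 kcal/mol stands for the one at B3LYP-D3(BJ)/def2-SVP, usually to within 1.5 kcal/mol, that span's farthest reach from its median; it is the shift's spread that the margin measures: how near either level comes to the true value is another matter. This step by the rule: -60.4 kcal/mol less 7.9 kcal/mol comes to -68.3 kcal/mol, against -68.0 kcal/mol at B3LYP-D3(BJ)/def2-SVP, 0.3 kcal/mol away, inside the margin.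

How often such an estimate holds was counted on some computed cases of the class; for further cases it may hold less often.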